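Two bonds have to form in `CC(C)(C)[CH:4]=[C:8]=O.CC(F)=[C:6]=[O:1]>>C/C(F)=[C:6]1/[C@H:4](C(C)(C)C)[C:8](=O)[O:1]1`: C4-C6 and C8-O1. C4-C8 drops to a single bond. C6-O1 drops to a single bond as well. Reading the drawing, C4 carries the tert-butyl group and a hydrogen, C8 keeps its carbonyl oxygen, and C6 stays tied to the carbon that bears fluorine and a methyl group. The drawn product holds a four-membered ring of C6, C4, C8 and O1. As drawn, from left to right, this step is a [2+2] cycloaddition of two ketenes to a 4-alkylidene beta-lactone (the diketene type).

Two things have to be known before a barrier for this step can be quoted: the level at which the structures were found, and how far the number differs at other levels. The saddle point and the minima on both sides were optimised at B3LYP-D3(BJ)/def2-SVP, and each other level here is a single point on those geometries. What follows is electronic energy at B3LYP-D3(BJ)/def2-SVP in the gas phase wherever nothing else is named, with each barrier counted from the separated molecules.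

What does a change of level do to the barrier? The first thing to check is the basis set, with the same functional kept. In electronic energy in the gas phase, the change from B3LYP-D3(BJ)/def2-SVP to B3LYP-D3(BJ)/def2-TZVP//B3LYP-D3(BJ)/def2-SVP raises the barrier, counted from the separated molecules, by 4.1 kcal/mol. A different functional on the original basis set is the next test. In electronic energy in the gas phase, the change from B3LYP-D3(BJ)/def2-SVP to PBE0-D3(BJ)/def2-SVP//B3LYP-D3(BJ)/def2-SVP lowers the barrier, counted from the separated molecules, by 3.0 kcal/mol. What about a third functional, on the basis set of the first test? In electronic energy in the gas phase, the change from B3LYP-D3(BJ)/def2-SVP to ωB97M-V/def2-TZVP//B3LYP-D3(BJ)/def2-SVP raises the barrier, counted from the separated molecules, by 3.8 kcal/mol. A fourth functional remains, and it comes first on the original basis set. In electronic energy in the gas phase, the change from B3LYP-D3(BJ)/def2-SVP to ωB97X-D/def2-SVP//B3LYP-D3(BJ)/def2-SVP raises the barrier, counted from the separated molecules, by 1.7 kcal/mol. Now keep that functional and change the basis set. In electronic energy in the gas phase, the change from B3LYP-D3(BJ)/def2-SVP to ωB97X-D/def2-TZVP//B3LYP-D3(BJ)/def2-SVP raises the barrier, counted from the separated molecules, by 5.3 kcal/mol.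

Those are differences. What are the barriers themselves? With the saddle point and the minima on both sides kept as optimised at B3LYP-D3(BJ)/def2-SVP, the barrier in electronic energy above the separated molecules in the gas phase comes to 5.8 kcal/mol at B3LYP-D3(BJ)/def2-SVP, 9.9 kcal/mol at B3LYP-D3(BJ)/def2-TZVP, 2.8 kcal/mol at PBE0-D3(BJ)/def2-SVP, 9.5 kcal/mol at ωB97M-V/def2-TZVP, 7.5 kcal/mol at ωB97X-D/def2-SVP and 11.1 kcal/mol at ωB97X-D/def2-TZVP.

One more quantity needs the same scrutiny: the energy between the two sides of the step. How large is it at each level, taken in the same order? In that order come a -46.1 kcal/mol reaction energy in electronic energy between the separate, relaxed molecules of the two sides at B3LYP-D3(BJ)/def2-SVP in the gas phase and a -37.8 kcal/mol reaction energy in electronic energy between the separate, relaxed molecules of the two sides at B3LYP-D3(BJ)/def2-TZVP//B3LYP-D3(BJ)/def2-SVP in the gas phase. Next come a -54.2 kcal/mol reaction energy in electronic energy between the separate, relaxed molecules of the two sides at PBE0-D3(BJ)/def2-SVP//B3LYP-D3(BJ)/def2-SVP in the gas phase and a -45.4 kcal/mol reaction energy in electronic energy between the separate, relaxed molecules of the two sides at ωB97M-V/def2-TZVP//B3LYP-D3(BJ)/def2-SVP in the gas phase. The remaining two are a -51.9 kcal/mol reaction energy in electronic energy between the separate, relaxed molecules of the two sides at ωB97X-D/def2-SVP//B3LYP-D3(BJ)/def2-SVP in the gas phase and a -44.1 kcal/mol reaction energy in electronic energy between the separate, relaxed molecules of the two sides at ωB97X-D/def2-TZVP//B3LYP-D3(BJ)/def2-SVP in the gas phase.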